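The bonds to be made and broken in `C[N+:7](C)([C@@H:6](C1OCCO1)[CH:5]=[CH2:4])[O-:3]>>C[N:7](C)[O:3][CH2:4]/[CH:5]=[CH:6]/C1OCCO1` are C4-O3, which forms, and C6-N7, which breaks. As drawn, from left to right, this step is a [2,3]-Meisenheimer rearrangement of an allylic amine oxide. N7 carries two methyl groups and a positive formal charge, and O3, bound to it, carries the negative one. In the product both formal charges are gone, and N7 is a neutral nitrogen still bound to O3. In the same step C4-C5 drops to a single bond and C5-C6 rises to a double bond, so the terminal methylene carbon C4 ends up bound to oxygen. The five-membered ring with its two oxygen atoms stands in both structures as drawn.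

How high is the barrier of this step? Which number belongs to the saddle point once zero-point energy, enthalpy and free energy take the place of the bare electronic energy? And how far does each change of kind move it?

The bare electronic energy is the place to start. Unless something else is named, barriers are counted from the reactant at its lowest located minimum and given in electronic energy, in the gas phase, at ωB97M-V/def2-TZVP//B3LYP-D3(BJ)/def2-SVP. On that footing the calculation finds a 20.7 kcal/mol barrier at ωB97M-V/def2-TZVP//B3LYP-D3(BJ)/def2-SVP in the gas phase, in electronic energy, above the reactant at its lowest located minimum.

Zero-point energy is the next term to enter, and the computed value is a 19.4 kcal/mol barrier at ωB97M-V/def2-TZVP//B3LYP-D3(BJ)/def2-SVP in the gas phase, in electronic energy with zero-point energy, above the reactant at its lowest located minimum. As a shift, at B3LYP-D3(BJ)/def2-SVP in the gas phase, electronic energy with zero-point energy in place of electronic energy lowers the barrier, counted from the reactant at its lowest located minimum, by 1.3 kcal/mol.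

Enthalpy comes next, and here the step shows a 19.2 kcal/mol barrier at ωB97M-V/def2-TZVP//B3LYP-D3(BJ)/def2-SVP in the gas phase, in enthalpy, above the reactant at its lowest located minimum. Put as a shift, at B3LYP-D3(BJ)/def2-SVP in the gas phase, enthalpy in place of electronic energy lowers the barrier, counted from the reactant at its lowest located minimum, by 1.5 kcal/mol.

Free energy follows, where the calculation arrives at a 20.1 kcal/mol barrier at ωB97M-V/def2-TZVP//B3LYP-D3(BJ)/def2-SVP in the gas phase, in free energy (harmonic, 1 atm), above the reactant at its lowest located minimum. Its shift has the same form: at B3LYP-D3(BJ)/def2-SVP in the gas phase, free energy (harmonic, 1 atm) in place of electronic energy moves the barrier, counted from the reactant at its lowest located minimum, by 0.6 kcal/mol: the two values count as about the same. The treatment of the low modes then enters, and the step has a 19.7 kcal/mol barrier at ωB97M-V/def2-TZVP//B3LYP-D3(BJ)/def2-SVP in the gas phase, in free energy (low modes after Grimme, 1 atm), above the reactant at its lowest located minimum.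

One choice remains. For a dissolved species, the standard state of a free energy is the reference concentration at which that species is counted, a fixed number of moles per litre. With this standard state the step has a 20.1 kcal/mol barrier at ωB97M-V/def2-TZVP//B3LYP-D3(BJ)/def2-SVP in the gas phase, in free energy (harmonic, 1 M), above the reactant at its lowest located minimum. For this standard state too, at B3LYP-D3(BJ)/def2-SVP in the gas phase, free energy (harmonic, 1 M) in place of electronic energy moves the barrier, counted from the reactant at its lowest located minimum, by 0.6 kcal/mol: the two values count as about the same. With the low modes treated as before, the value is a 19.7 kcal/mol barrier at ωB97M-V/def2-TZVP//B3LYP-D3(BJ)/def2-SVP in the gas phase, in free energy (low modes after Grimme, 1 M), above the reactant at its lowest located minimum.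

Where does the step lead? The path closes with a -20.4 kcal/mol reaction energy at B3LYP-D3(BJ)/def2-SVP in the gas phase, in electronic energy, between the minima at the two ends of the path. The step ends with a -17.2 kcal/mol reaction energy at ωB97M-V/def2-TZVP//B3LYP-D3(BJ)/def2-SVP in the gas phase, in electronic energy, between the minima at the two ends of the path.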